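Groups on the reacting atoms of `Fc1ccccc1S[C:5]([O:4][CH2:6][CH:1]=[CH2:7])=[S:8]>>Fc1ccccc1S[C:5](=[O:4])[S:8][CH2:7][CH:1]=[CH2:6]`: C5 carries three neighbours, namely the thiocarbonyl sulfur S8 on a double bond, O4 on a single bond, and an arylthio sulfur whose phenyl ring has a fluorine on the carbon next to the sulfur-bearing one. O4 leads into the allyl group: C6 is the methylene joined to O4, C1 is the inner alkene carbon with one hydrogen, and C7 is the terminal methylene on the far side of C1, double-bonded to it. The reactant is an allyl xanthate with the allyl group on oxygen. Note for later: S8 and C7 are the two ends of the chain S8, C5, O4, C6, C1, C7, and the reacting atoms form a ring of six. In the single drawn step, S8-C7 forms and O4-C6 breaks. Around that ring, C5-O4 rises to a double bond, S8-C5 drops to a single bond, C6-C1 rises to a double bond and C1-C7 drops to a single bond. In the product, C5 is a carbonyl carbon bearing two sulfur atoms, S8 bears the allyl group through C7, and C6 is the new terminal methylene.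
The numbers of 33 reactions of our own computing, each, as drawn, a [3,3] rearrangement of an O-allylic thiono compound to the S-allylic thiolo compound, drawn as one step, stand together on a card (a summary in numbers, counted over reactions of one class) of this reaction's class; all of them start from an O-allyl xanthate whose allyl part bears no group; the card takes, of each reaction, the path that passes through a boat-shaped saddle point. The level is ωB97M-V/def2-TZVP//B3LYP-D3(BJ)/def2-SVP in the gas phase, the energies are electronic, and a barrier counts from the minimum at the reactant end of the path. From 27.8 kcal/mol to 31.2 kcal/mol run the middle eight tenths of the card's barriers; the median of all is 30.0 kcal/mol. On its own members, one left out at a time, the card's estimate errs by 1.2 kcal/mol on the mean and stays within two kcal/mol for 85% of them. This reaction's own estimate, made without it, is 30.0 kcal/mol. Computed, this reaction's barrier comes to 29.2 kcal/mol. That lies inside the span of the card's middle eight tenths. By 0.8 kcal/mol the estimate is too high: a miss smaller than the card's mean error, 1.2 kcal/mol. At the saddle point, S8-C7 spans 2.58 Å to 2.69 Å over the card's middle eight tenths, is estimated at 2.60 Å and calculated at 2.65 Å; O4-C6 spans 1.90 Å to 1.93 Å over the card's middle eight tenths, is estimated at 1.90 Å and calculated at 1.92 Å.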